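What separates the barrier of this step between two kinds of calculation, and what do I allow for on a next step of its class?

Let us begin with the groups on the reacting atoms, as the reaction is drawn: `c1ccc([C:8]([CH:3]=[C:7]=[O:5])=[O:4])cc1.C[C:9](CF)=[O:10]>>C[C@@:9]1(CF)[O:4][C:8](c2ccccc2)=[CH:3][C:7](=[O:5])[O:10]1`. As drawn, from left to right, this step is a [4+2] cycloaddition of an alpha-oxoketene with a carbonyl compound to a 1,3-dioxin-4-one.

The left-hand molecule, `[O:5]=[C:7]=[CH:3][C:8](=[O:4])c1ccccc1`, holds a chain of four atoms: O4, C8, C3 and C7. C8 is a carbonyl carbon: it bears O4 by a double bond, a phenyl group and C3. C3 bears one hydrogen and stands between C8 and C7. C7 is the ketene carbon, doubly bonded to C3 on one side and to O5 on the other, and it carries no further substituent. The partner, `C[C:9](=[O:10])CF`, is a ketone. Its carbonyl carbon C9 bears O10 by a double bond, a methyl group and a fluoromethyl group, and the fluorine stands on the carbon next to C9.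

Two bonds form in this step: O4-C9 and C7-O10. In the same step, C9-O10 drops to a single bond, O4-C8 drops to a single bond, C3-C7 drops to a single bond, and C8-C3 rises to a double bond.

What is new in `C[C@:9]1(CF)[O:10][C:7](=[O:5])[CH:3]=[C:8](c2ccccc2)[O:4]1` is a six-membered ring of O4, C8, C3, C7, O10 and C9. C9 now bears four different groups: O4, O10, the methyl group and the fluoromethyl group. C8 keeps its phenyl group, C3 keeps its hydrogen, and C7 is now a carbonyl carbon joined to O10.

On geometries from B3LYP-D3(BJ)/def2-SVP throughout: electronic energies in the gas phase, with barriers from the complex of the two partners. The barriers here count from the complex to which the two molecules first bind: at B3LYP-D3(BJ)/def2-SVP it lies 9.1 kcal/mol below them, and from them the barrier would read -2.7 kcal/mol, a negative number. The depth of the complex is no sharp number here: in a double-zeta basis close partners borrow each other's basis functions, and that lowers both the complex and the transition state by a few kcal/mol against the separated molecules. At B3LYP-D3(BJ)/def2-SVP this step's barrier is 6.4 kcal/mol, at ωB97M-V/def2-TZVP 10.3 kcal/mol: a move by +3.9 kcal/mol. Over 248 steps of the class, computed alike, that change has a median of +3.2 kcal/mol; its middle eight tenths run from +2.1 kcal/mol to +3.8 kcal/mol: this step lies over the upper end of that span. Add the class's median to a barrier at B3LYP-D3(BJ)/def2-SVP: in eight of ten or more of these steps the sum lay within 1.1 kcal/mol of the barrier at ωB97M-V/def2-TZVP; on a next step of the class allow for as much. This step's own sum, 9.6 kcal/mol, misses its barrier at ωB97M-V/def2-TZVP by 0.7 kcal/mol: within the allowance; that allowance is the span's longer side: a step can lie beyond the nearer end of the span and within the allowance; without the median added the miss is 3.9 kcal/mol; this step is itself among the 248 steps counted.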